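`C[C:7]#[N+:3][O-:1].C/[CH:8]=[N:5]/c1ccccc1`

Two new bonds have to be made, C7-N5 and O1-C8, and they are read off the reaction as drawn: `C[C:7]#[N+:3][O-:1].C/[CH:8]=[N:5]/c1ccccc1>>C[C:7]1=[N:3][O:1][C@H:8](C)[N:5]1c1ccccc1`. The step drawn here, read from left to right, is a 1,3-dipolar cycloaddition of a nitrile oxide to an imine.

The nitrile oxide is `C[C:7]#[N+:3][O-:1]`. Its carbon, C7, carries a methyl group and is joined to N3 by a triple bond. N3 bears a formal plus charge. O1 is singly bonded to N3 and bears a formal minus charge, and it has no other neighbour. The imine is `C/[CH:8]=[N:5]/c1ccccc1`. Its double bond lies between C8 and N5. C8 carries a methyl group and one hydrogen, and N5 carries a phenyl ring.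

The new bonds join the two ends of the nitrile oxide to the two ends of the imine double bond. C7, the carbon end, pairs with the imine nitrogen, so C7-N5 forms. O1, the oxygen end, pairs with the imine carbon, so O1-C8 forms. No bond between these atoms breaks outright in the drawn structures. C7-N3 drops from a triple to a double bond, and N5-C8 drops to a single bond.

The product is `C[C:7]1=[N:3][O:1][C@H:8](C)[N:5]1c1ccccc1`, a five-membered ring made of C7, N3, O1, C8 and N5, in which the formal charges are gone. C7 now bears N5 beside its methyl group and its double bond to N3. C8 is a stereocentre, drawn in one configuration, bearing O1, N5, the methyl group and hydrogen. N5 bears C7, C8 and the phenyl ring.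

Barriers from the separated molecules, in electronic energy, in the gas phase, on geometries optimised at B3LYP-D3(BJ)/def2-SVP. From M06-2X/def2-TZVP to ωB97M-V/def2-TZVP this step's barrier goes from 12.0 kcal/mol to 8.8 kcal/mol: by -3.2 kcal/mol. Eight of ten of the 57 steps of its class computed alike show a move between -3.3 kcal/mol and -1.6 kcal/mol, with a median of -2.5 kcal/mol: this step lies inside that span. For a next step of this class computed alike: add the class's median to the barrier at M06-2X/def2-TZVP and allow for 0.9 kcal/mol: in eight of ten or more of these steps the sum lay that near the barrier at ωB97M-V/def2-TZVP. For this step too the sum came within the allowance: 9.5 kcal/mol, 0.7 kcal/mol from its barrier at ωB97M-V/def2-TZVP; with nothing added the two barriers lie 3.2 kcal/mol apart; this step is one of the 57 steps counted.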